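A piperidine ring stands at the centre of this molecule, with a benzoxazole attached directly to a ring carbon and a dimethylphenyl ring linked to the ring nitrogen by an acetamide chain: `Cc1ccc(NC(=O)[CH2:2][N:6]2[CH2:1][CH2:7][CH2:3][C@H:8]([c:4]3nc4ccccc4o3)[CH2:5]2)cc1C`. The step is a piperidine ring leaving its chair. The moving atoms run round the ring in the order C1-C7-C3-C8-C5-N6, and N6 bonds back to C1 to close it. A neural network potential, OrbMol v2, did the calculation. C8 carries the benzoxazole through C4, the carbon lying between the oxygen and the nitrogen of that group. N6 carries the methylene C2, which leads to the amide carbonyl, then to the amide nitrogen and the dimethylphenyl ring, whose methyl groups sit on neighbouring carbons. C4 on C8 is equatorial and C2 on N6 is axial in the starting chair. C5 lies between these substituted ring atoms, while C1, C7 and C3 carry only hydrogens. Every bond stays whole, and the start and end share the same drawing. Which shape does the ring reach on leaving its chair? How far is the ring puckered at each stage? Does the geometry at N6 change along the way? What does the step cost? The ring starts as a chair and ends as a twist-boat. The total pucker of the ring is 0.56 Å in the chair, 0.54 Å at the transition state and 0.75 Å in the twist-boat. The angle sum at N6 reads 337° at the transition state, against about 340° in the chair and about 340° in the twist-boat. Barriers start at the start and are given as gas-phase electronic energy. The ring crosses a 9.7 kcal/mol barrier. Only one starting conformer was followed. The end lies 5.5 kcal/mol above the start. The step stops short of the other chair, which was not computed. The profile also contains a return barrier of 4.2 kcal/mol. The potential mimics ωB97M-V/def2-TZVPD.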